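What actually happens, bond by bond, when this azide meets this alkene?

Good place to start, and we can take it slowly, reading the drawing before we touch any number: `COC[N:7]=[N+:6]=[N-:3].C/[CH:5]=[CH:2]\[N+](=O)[O-]>>COC[N:7]1[N:6]=[N:3][C@H:5](C)[C@@H:2]1[N+](=O)[O-]`. Begin with the groups on the reacting atoms. The azide is a chain of three nitrogens. N7, at one end, carries the methoxymethyl group. N6 stands in the middle with the formal positive charge, and N3, at the other end, has the formal negative charge and N6 as its only neighbour. In the alkene, C2 and C5 share the double bond. C2 carries the nitro group, and C5 carries the methyl group.

Now compare the two sides. In the product, N7 is bonded to C2 and N3 is bonded to C5, so two bonds form and a ring of five atoms closes. C2-C5 drops to a single bond, and N7-N6 drops to a single bond too. The three ring nitrogens carry no formal charge in the product. The methoxymethyl group, the methyl group and the nitro group all stay on the atoms that carried them, and C2 and C5 are both stereocentres in the product. As drawn, from left to right, this step is a 1,3-dipolar cycloaddition of an azide to an alkene.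

The new bonds to watch are N7-C2 and N3-C5. For the energies ahead, unless something else is named, barriers are counted from the complex of the two partners and given in electronic energy, in the gas phase, at B3LYP-D3(BJ)/def2-SVP. For the bonds, charges are IAO charges and bond orders are Wiberg bond orders in the IAO basis.

Let us walk along the path. Look at the atom pairs N7 and C2, and N3 and C5. At 2% of the stretch of the path in which the bonds change, the electronic energy at B3LYP-D3(BJ)/def2-SVP in the gas phase is 10.1 kcal/mol above the complex of the two partners, with N7-C2 at 2.51 Å (bond order 0.05), N3-C5 at 2.59 Å (0.06).

Where does the transition state lie? 47% of the stretch of the path in which the bonds change lies before the transition state. And how far have the bond changes come there? Judged by how far the bond changes have come at the transition state, 38% on average (under 40% early, over 60% late), the transition state is early; the per cent of the stretch says where it lies on the way, which is another measure. Along the path the bonds change in one stage.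

How high does the transition state stand? The calculation gives a 22.1 kcal/mol barrier above the complex of the two partners, in electronic energy at B3LYP-D3(BJ)/def2-SVP in the gas phase. Beside it stands a 25.9 kcal/mol barrier above the complex of the two partners, in electronic energy at ωB97M-V/def2-TZVP//B3LYP-D3(BJ)/def2-SVP in the gas phase.

Now look again at N7-C2 and N3-C5. At 51% of the stretch of the path in which the bonds change, the electronic energy at B3LYP-D3(BJ)/def2-SVP in the gas phase is 21.9 kcal/mol above the complex of the two partners, with N7-C2 at 2.05 Å (bond order 0.40), N3-C5 at 2.02 Å (0.46). The point at 51% of that stretch is not the path's end: its energy stands 43.1 kcal/mol above the minimum at the product end of the path. The step has a reaction energy of -21.2 kcal/mol between the minima at the two ends of the path, in electronic energy at B3LYP-D3(BJ)/def2-SVP in the gas phase.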